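Exam question: which bonds change in the step `COC(=O)O[C:1]1=[CH:8][C@H:3]([B:5]2OCCO2)[CH:4]=[CH:7]1>>COC(=O)O[C:1]1=[CH:7][C@@H:4]([B:5]2OCCO2)[CH:3]=[CH:8]1`, and what barrier does the calculation give for it? The bond B5-C4 has to be made and the bond B5-C3 has to be broken. The step drawn here, read from left to right, is a [1,5]-sigmatropic shift of a boryl group around a cyclopentadiene ring. The two sides of this step are mirror images of one molecule, which a drawing without stereo marks does not show: the step is degenerate. The reactant has a five-membered carbon ring made up of C1, C8, C3, C4 and C7. Its drawn double bonds are C1-C8 and C4-C7, and C3 is the one saturated ring carbon, a stereocentre that bears one hydrogen and the boron atom B5. B5 also carries two oxygen atoms, which a two-carbon chain links into a second five-membered ring. C1 bears the oxygen of a methyl carbonate group, and C8, C4 and C7 each bear one hydrogen. C4 is the ring neighbour of C3 that is double-bonded to C7, and C7 is joined to C1. In the same step, C3-C8 rises to a double bond, C7-C1 rises to a double bond, C4-C7 drops to a single bond and C1-C8 drops to a single bond. The product's saturated ring carbon and stereocentre is C4, which bears B5 and one hydrogen, and C3 bears one hydrogen alone. Barriers from the reactant at its lowest located minimum, in electronic energy, in the gas phase, on geometries optimised at B3LYP-D3(BJ)/def2-SVP. This step's barrier reads 13.5 kcal/mol at M06-2X/def2-TZVP and 14.8 kcal/mol at ωB97M-V/def2-TZVP, a move by +1.3 kcal/mol. Eight of ten of the 92 steps of its class computed alike show a move between +0.1 kcal/mol and +1.4 kcal/mol, with a median of +0.9 kcal/mol: this step lies inside that span. Take what M06-2X/def2-TZVP gives for the barrier of a next step computed alike, add the class's median, and the result estimates the ωB97M-V/def2-TZVP barrier within an allowance of 0.8 kcal/mol: eight of ten or more of the steps counted came within the allowance. Taken as it is, this step's barrier at M06-2X/def2-TZVP misses the one at ωB97M-V/def2-TZVP by 1.3 kcal/mol; after the median is added the sum, 14.4 kcal/mol, stands 0.4 kcal/mol away, within the allowance. None of the 92 steps counted is this step.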